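Which bonds change in the step `[CH:9]#[N+:5][NH-:2].C[C:7](C=O)=[CH2:1]>>C[C@:7]1(C=O)[CH:9]=[N:5][NH:2][CH2:1]1`, and how high is its barrier? The step drawn here, read from left to right, is a 1,3-dipolar cycloaddition of a nitrile imine to an alkene. In `[CH:9]#[N+:5][NH-:2]`, C9 is a terminal carbon bearing one hydrogen and triple-bonded to N5; N5 carries the formal positive charge, and N2, bonded to N5, carries one hydrogen and the formal negative charge. In `[CH2:1]=[C:7](C)C=O`, C7 bears a methyl group and an aldehyde group and is double-bonded to C1, a methylene end. Two bonds form: C9-C7 joins the terminal carbon to the substituted alkene carbon, and N2-C1 joins the negatively charged nitrogen to the methylene end. C7-C1 drops to a single bond, and C9-N5 becomes a double bond. In the product `C[C@:7]1(C=O)[CH:9]=[N:5][NH:2][CH2:1]1`, C7, C9, N5, N2 and C1 make up a five-membered ring, no formal charges remain, and C7 is a stereocentre bearing the methyl group, the aldehyde group, C9 and C1. The zero of every barrier is the separated molecules; the level is B3LYP-D3(BJ)/def2-SVP throughout, and the kind of energy is electronic; nothing was optimised in a solvent model: the gas-phase geometries are kept, and the energy in such a model is computed on them as they are. This step's barrier stands at 2.7 kcal/mol in the gas phase and at 3.4 kcal/mol in a conductor-like polarizable continuum model of toluene: the change of medium shifts the barrier by +0.7 kcal/mol. Among the steps counted for the class, 217 in all, the median of the shifts is +1.2 kcal/mol, and +0.8 kcal/mol to +1.7 kcal/mol is the span of eight in ten; this step belongs to those counted and lies below that span. Should a further step of the class come up, to get the barrier in the conductor-like model of toluene, add 1.2 kcal/mol to the one in the gas phase; the margin on that is 0.5 kcal/mol, the farthest that the span runs from its median; the margin tells how well the one medium's barrier can stand in for the other's, nothing on the continuum model's accuracy. Taking this step as the case, 2.7 kcal/mol plus 1.2 kcal/mol is 3.9 kcal/mol, and the calculation in the conductor-like model of toluene has 3.4 kcal/mol; the two lie 0.5 kcal/mol apart, inside the margin; had nothing been added, 0.7 kcal/mol would lie between the two; the margin goes by the span's longer side, so a step past the end that lies nearer the median may still be inside it.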